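Take the groups on and beside the reacting atoms straight from the drawing: `C[Si](C)(C)C/C=[C:2]1\[CH2:3][C:5](=O)[O:4]1>>C[Si](C)(C)CC=[C:2]=[O:4].O=[C:5]=[CH2:3]`. The step drawn here, read from left to right, is a [2+2] cycloreversion of a 4-alkylidene beta-lactone to two ketenes. The left side is one molecule, and its core is a four-membered ring of three carbons and one oxygen. C2 is the ring carbon that bears no hydrogen: it is bonded to C3 and O4 in the ring and double-bonded to a carbon outside the ring. That outside carbon carries one hydrogen and a methylene, and the methylene carries the trimethylsilyl group. C3 is a plain ring methylene between C2 and C5. C5 is the carbonyl carbon of the ring, with its carbonyl oxygen outside the ring, and it is joined to the ring oxygen O4. The right side is two molecules. One is the parent ketene `[CH2:3]=[C:5]=O`, built from C3, C5 and the carbonyl oxygen of C5. The other is the substituted ketene `C[Si](C)(C)CC=[C:2]=[O:4]`, with C2 and O4 as its carbonyl end and the silyl-bearing methylene on its far carbon. C3-C2 breaks and C5-O4 breaks. C3-C5 rises to a double bond, and O4-C2 rises to a double bond. The comparison is of electronic energies in the gas phase; a reaction energy is the difference between the separate, relaxed molecules of the two sides; only the level of the energy changes: the geometries are those of B3LYP-D3(BJ)/def2-SVP. The reaction energy of this step is 26.0 kcal/mol at B3LYP/def2-SVP, 30.1 kcal/mol at B3LYP-D3(BJ)/def2-SVP; that is a shift of +4.1 kcal/mol. Among the 54 steps counted for this class, the shift has its median at +3.9 kcal/mol; +3.2 kcal/mol to +5.5 kcal/mol holds eight of ten; among those counted, this step lies inside that span. With a further step of this class in hand, its reaction energy at B3LYP/def2-SVP plus 3.9 kcal/mol stands for the one at B3LYP-D3(BJ)/def2-SVP, with a margin of 1.6 kcal/mol, that span's farthest reach from its median; the margin tells how well the one level can stand in for the other in this class, not how accurate either is. For this step the rule yields 26.0 kcal/mol plus 3.9 kcal/mol, that is 29.9 kcal/mol; the value computed at B3LYP-D3(BJ)/def2-SVP is 30.1 kcal/mol, 0.2 kcal/mol away, inside the margin.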